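A: The bond that turns in `c1cccc(c1)Cc1c([n:1][n:7](-[c:3]2[n:4]cc(c[c:5]2C)Br)[c:6]1[CH3:2])OCC`, compound P, is N7-C3, and it joins a five-membered ring with adjacent nitrogens N7 and N1 to a pyridine ring that carries bromine. An ethoxy group and a benzyl group sit on the far side of the five-membered ring.

B: In `[CH3:12][c:13]1[c:10]([cH:8]cc(c1)OC)-[c:14]1[n:9]n2c(C)cc(C(CC)CC)c2c([n:11]1C)=O`, compound Q, C10-C14 turns instead, joining a benzene ring with a methoxy group to a six-membered ring that holds a carbonyl group and is fused to a five-membered ring.

A: The step, each time, is a turn about the bond linking two aromatic rings, by way of the flat form.

B: Both axes carry a six-membered aromatic ring at one end and a ring holding nitrogen at the other. They part at the atom: compound P turns on a ring nitrogen in a five-membered ring, compound Q on a ring carbon in a six-membered ring.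

A: The source of both energies and geometries is OrbMol v2 (a neural network potential).

B: Start with the first drawing. Of the four atoms beside the axis of compound P, C6 bears a methyl group, N1 is bare, C5 bears a methyl group and N4 is bare. At the top of the barrier C6 of compound P faces N4 and N1 faces C5.

A: The twist about N7-C3 of compound P moves from about 40° through 1° at the top of the barrier to about 40°. On the edge where C6 of compound P faces N4, the closest contact at the top of the barrier is H2···N4 at 2.59 Å.

B: On to the second drawing. Of the four atoms beside the axis of compound Q, N11 bears a methyl group, N9 is bare, C13 bears a methyl group and C8 bears a hydrogen. In the flat form of compound Q C13 lines up with N9, and C8 with N11.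

A: At the top of the barrier the twist about C10-C14 of compound Q comes to 13°; it is about 65° in the starting form and about 65° in the final form. On the edge where C13 of compound Q faces N9, the closest contact at the top of the barrier is H12···N9 at 2.44 Å.

B: Which barrier should be higher, from the drawings alone?

A: Pair the atoms at the top. In compound P each methyl group meets a bare ring nitrogen, whereas compound Q sets the methyl group on N11 against the hydrogen on C8, a pairing absent from compound P.

B: Now the numbers.

A: The scale is gas-phase electronic energy, from the first minimum. The computation gives a 2.2 kcal/mol barrier for compound P and a 13.5 kcal/mol barrier for compound Q. A single starting conformer stands behind each barrier.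

B: And the end points, with start and end drawn alike?

A: End minus start of compound P comes to 0.1 kcal/mol, and the two count as level. The end minus the start of compound Q is 0.0 kcal/mol, too little to call one the lower.

B: Each molecule has a single located saddle point here, and more may exist.

A: Back to the method. The potential approximates ωB97M-V with def2-TZVPD.

B: Now set the barriers side by side. The barrier of compound Q is 11.3 kcal/mol higher than that of compound P.

A: The methyl pairing stands beside ring size and the axis atom. These molecules differ in more than the groups beside the axis.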